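`N/[C:5]([CH:4]=[CH2:1])=[CH:2]\O`

A: Begin with the ring of reacting atoms: at the saddle point C1, C4, C5 and C2 form a ring of four atoms. The step is `N/[C:5]([CH:4]=[CH2:1])=[CH:2]\O>>N[C:5]1=[CH:4][CH2:1][CH:2]1O`.

B: Read me the open chain as drawn.

A: In `N/[C:5]([CH:4]=[CH2:1])=[CH:2]\O` the methylene end C1 is doubly bonded to C4. C4 is singly bonded to C5, which bears the amino group. C5 is doubly bonded to C2, which bears the hydroxyl group.

B: And the two ends of that chain, C1 and C2, have nothing between them.

A: Right. C2-C1 forms. C5-C2 drops to a single bond. C5-C4 rises to a double bond. C4-C1 drops to a single bond. What results is `NC1=CCC1O`, a carbocycle with the amino group on the ring double bond and the hydroxyl group on the neighbouring saturated carbon.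

B: One bond forms and none breaks, then. Where do the geometries come from?

A: The saddle point and the minima on both sides of it were optimised at B3LYP-D3(BJ)/def2-SVP in the gas phase. Each other level is a single point on those structures.

B: So the open questions are these. How high is the barrier at the geometry's own level? What do the other two levels give for it? What does the dispersion term do to it?

A: The convention comes ahead of any energy: barriers are counted from the minimum at the reactant end of the path; unless something else is named they are given in electronic energy, in the gas phase, at B3LYP-D3(BJ)/def2-SVP.

B: Then the barriers, one level after another.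

A: For this ring closure, the barrier in electronic energy above the minimum at the reactant end of the path in the gas phase, always with the saddle point and the minima on both sides as optimised at B3LYP-D3(BJ)/def2-SVP, comes to 36.0 kcal/mol at B3LYP-D3(BJ)/def2-SVP, 36.2 kcal/mol at B3LYP/def2-SVP and 36.1 kcal/mol at M06-2X/def2-TZVP.

B: And the reaction energies?

A: At the geometry's own level the closure has a reaction energy in electronic energy between the minima at the two ends of the path at B3LYP-D3(BJ)/def2-SVP in the gas phase that comes to 9.8 kcal/mol. With the dispersion term left off, the calculation finds a reaction energy in electronic energy between the minima at the two ends of the path at B3LYP/def2-SVP//B3LYP-D3(BJ)/def2-SVP in the gas phase that comes to 9.6 kcal/mol. The third level yields a reaction energy in electronic energy between the minima at the two ends of the path at M06-2X/def2-TZVP//B3LYP-D3(BJ)/def2-SVP in the gas phase that comes to 7.0 kcal/mol.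

B: Now the shifts of the barrier. The dispersion term to begin with.

A: On that point, at B3LYP-D3(BJ)/def2-SVP, in electronic energy, the D3(BJ) dispersion term moves the barrier, counted from the minimum at the reactant end of the path, by 0.2 kcal/mol, which counts as about the same.

B: And the third level?

A: There, set against B3LYP-D3(BJ)/def2-SVP, M06-2X/def2-TZVP//B3LYP-D3(BJ)/def2-SVP moves the barrier, counted from the minimum at the reactant end of the path, by 0.2 kcal/mol, which counts as about the same, both in electronic energy in the gas phase.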